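`C=C/[CH:7]=[N+:8](/C)[O-:4].C[C:1]#[CH:2]`

Two bonds have to be made here: C7-C2 forms between the carbon end of a three-atom chain and the terminal carbon of a triple bond, and O4-C1 forms between the oxygen end of that chain and the internal carbon of the same triple bond. In the same step C7-N8 drops to a single bond and C2-C1 drops to a double bond. No bond breaks. The whole change, with labels on the reacting atoms, is `C=C/[CH:7]=[N+:8](/C)[O-:4].C[C:1]#[CH:2]>>C=C[C@@H:7]1[N:8](C)[O:4][C:1](C)=[CH:2]1`.

One partner is `C=C/[CH:7]=[N+:8](/C)[O-:4]`. Its reacting chain runs from C7 through N8 to O4. C7 is double-bonded to N8, N8 carries a formal positive charge, and O4, singly bonded to N8, carries a formal negative charge. C7 bears one hydrogen and a vinyl group, which places a carbon-carbon double bond right next to the reacting carbon. N8 bears a methyl group. The other partner is propyne, `C[C:1]#[CH:2]`. Its triple bond joins C1, which bears a methyl group, to C2, which bears a hydrogen.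

The product, `C=C[C@@H:7]1[N:8](C)[O:4][C:1](C)=[CH:2]1`, is a neutral molecule with a five-membered ring. Going round the ring, the atoms are C7, N8, O4, C1 and C2, and C2 closes back onto C7. The formal charges of N8 and O4 are gone. Every group stays on the atom that carried it. The vinyl group and the hydrogen sit on C7, which is now a saturated ring carbon and a stereocentre. The methyl group on N8 sits on the ring nitrogen, next to the ring oxygen. The methyl group from propyne sits on C1, the ring carbon bonded to O4, and the hydrogen from propyne sits on C2, the ring carbon bonded to C7.

34 reactions that we have computed ourselves make up a card of this reaction's class: each, as drawn, a 1,3-dipolar cycloaddition of a nitrone to an alkyne, each with a path that joins its two ends; all of them are computed here along the path that bonds the substituted carbon of the alkyne to the oxygen end of the dipole, and vary in the group on the nitrone's carbon and in the group on the triple bond. A barrier counts from the separated molecules; all energies are electronic, at ωB97M-V/def2-TZVP//B3LYP-D3(BJ)/def2-SVP in the gas phase. The card's median barrier is 10.7 kcal/mol, and eight of ten of its barriers lie between 8.3 kcal/mol and 14.9 kcal/mol. With each member left out in turn, the median of the others misses its barrier by 1.8 kcal/mol on the mean and comes within two kcal/mol for 65% of them. Made without this reaction, the estimate is 10.7 kcal/mol. The barrier from the calculation itself is 15.1 kcal/mol. Among the card's barriers this one lies over the upper end of the span that holds eight of ten. The estimate missed by 4.4 kcal/mol, too low; that is larger than the card's mean error of 1.8 kcal/mol. At the saddle point, for C7-C2 eight of ten of the card's reactions have 2.05 Å to 2.23 Å, the card estimates 2.17 Å, and the calculation gives 2.18 Å; for O4-C1 eight of ten of the card's reactions have 2.03 Å to 2.27 Å, the card estimates 2.11 Å, and the calculation gives 2.09 Å. As judged by how far its bonds have changed, the saddle point is early.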